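Look at the two furans, `CO[c:5]1[cH:2][cH:3][cH:8]o1` and `CC[c:5]1[cH:2][cH:3][cH:8]o1`: one bears a methoxy group on C5, the other an ethyl group on C5, and in both the ring carbon C8 on the far side of the ring oxygen carries a hydrogen. Each meets the same aldehyde, `O=Cc1cccc(F)c1`. The reaction of the methoxy member, as drawn, is `CO[c:5]1o[cH:8][cH:3][cH:2]1.Fc1cccc([CH:6]=[O:1])c1>>CO[C@:5]12O[C@H:8]([CH:3]=[CH:2]1)[O:1][C@@H:6]2c1cccc(F)c1`. Two bonds form: C5-C6 joins the furan to the carbonyl carbon, and C8-O1 joins the furan to the carbonyl oxygen. The one change, methoxy in place of ethyl, sits directly on an atom that gains a bond. In both members the reacting atoms form a ring of six atoms at the transition state, with the endo shape.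

What should that change do? The forecaster reasoned that the oxygen lone pair of methoxy would push up the occupied level of the furan more strongly than ethyl. The forecaster reasoned that this lone pair would still ease the electron demand of the forming bond at C5. A product carbon with two oxygens on it should also gain some stability, and part of that gain should already appear at the transition state. The forecaster expected the methoxy member to have the lower barrier, and it guessed a definite size for the gap.

Unless something else is named, barriers are counted from the separated molecules and given in electronic energy, in the gas phase, at ωB97M-V/def2-TZVP//B3LYP-D3(BJ)/def2-SVP. On the order of the two barriers, the blind forecast that the methoxy member would have the lower barrier does not hold: the barrier in electronic energy above the separated molecules at ωB97M-V/def2-TZVP//B3LYP-D3(BJ)/def2-SVP in the gas phase for the methoxy member, 24.2 kcal/mol, is higher than that for the ethyl member, 23.1 kcal/mol. The blind forecast of 2.0 kcal/mol for the gap by which the methoxy member would lie below the other, both barriers taken in electronic energy above the separated molecules at ωB97M-V/def2-TZVP//B3LYP-D3(BJ)/def2-SVP in the gas phase, came out 3.1 kcal/mol too large. In the calculation, the barrier in electronic energy above the separated molecules at ωB97M-V/def2-TZVP//B3LYP-D3(BJ)/def2-SVP in the gas phase of the ethyl member lies 1.1 kcal/mol below that of the methoxy member.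

What do the two transition states show at the bond beside the group? C5-C6 at the transition state of the ethyl member, 1.92 Å, is shorter than that bond at the transition state of the methoxy member, 1.96 Å.

And the charges at that bond? The bond orders are of Wiberg's kind, in the IAO basis and the charges are IAO charges, at B3LYP-D3(BJ)/def2-SVP. At the carbon that carries the group, the charge on C5 at the transition state of the methoxy member, 0.35 e, is more positive than that at the transition state of the ethyl member, 0.18 e. The carbonyl carbon across from it shows 0.09 e on C6 at the transition state of the methoxy member, beside 0.11 e on C6 at the transition state of the ethyl member.

The other new bond, C8-O1, closes onto the ring carbon that carries a hydrogen and no group. There, the two members are about the same in the C8-O1 distance, the charge on C8 and the charge on O1, all at the transition state.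

Where does the saddle point stand on the path? Along the reaction coordinate, the transition state is central in both members.

Where does the step end? For the two products, the reaction energy in electronic energy between the separate, relaxed molecules of the two sides at ωB97M-V/def2-TZVP//B3LYP-D3(BJ)/def2-SVP in the gas phase for the ethyl member, 2.0 kcal/mol, is higher than that for the methoxy member, -0.4 kcal/mol.

One question remains, on the method that produced the geometries. The barrier in electronic energy above the separated molecules at B3LYP-D3(BJ)/def2-SVP in the gas phase for the methoxy member, 22.7 kcal/mol, and that for the ethyl member, 22.7 kcal/mol, are about the same.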